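Which bonds change in `C/[N:6]=[N+:7](\C)[N-:8]c1ccc(Br)cc1.Cl[C:2]#[CH:5]>>C[N:6]1[N:7](C)[N:8](c2ccc(Br)cc2)[C:2](Cl)=[CH:5]1`, and how high is the barrier?

Start with the ring in which the bonds change: at the transition state the reacting atoms N6, N7, N8, C2 and C5 form a ring of five atoms. Three of these atoms come from the left-hand molecule and two from the right-hand one.

Take the left-hand molecule. It holds a chain of three nitrogen atoms. N6 carries a methyl group and is drawn with a double bond to N7. N7 carries the second methyl group and bears the formal positive charge. N8 is joined to N7 by a single bond, bears the formal negative charge and carries the para-bromophenyl group.

The right-hand molecule is an alkyne. C2 carries chlorine, C5 carries hydrogen, and a triple bond joins them.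

Now look at the ends. The nitrogen chain has two ends, N6 and N8, and the alkyne offers two carbons, C5 and C2. Join each end to a carbon and a ring closes. The drawn product tells which pairing this step makes. N6-C5 forms at the carbon with hydrogen, and N8-C2 forms at the carbon with chlorine. Two bonds form in the same step, and no bond breaks. Meanwhile N6-N7 drops to a single bond, and C5-C2 drops to a double bond.

Read the product as drawn. It is a five-membered ring with N6, N7 and N8 in a row, each with three single bonds and no formal charge, and with C2 and C5 joined by the double bond. Every substituent stays on its atom: the methyl groups on N6 and N7, the bromophenyl group on N8, chlorine on C2, hydrogen on C5.

That settles the bonds, and the height of the barrier comes next.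

Energies are electronic, at B3LYP-D3(BJ)/def2-SVP; the barrier is counted from the complex of the two partners; each number in a solvent rests on single points at the gas-phase geometries and is set against the gas phase; 0.5 kcal/mol or less counts as about the same. For this ring closure the calculation finds a barrier of 17.8 kcal/mol in the gas phase. In acetonitrile the conductor-like model raises the barrier by 0.9 kcal/mol and SMD raises it by 0.4 kcal/mol: the second counts as about the same as in the gas phase. In toluene the conductor-like model raises the barrier by 0.5 kcal/mol and SMD lowers it by 0.1 kcal/mol: both count as about the same as in the gas phase. Acetonitrile and toluene leave the barrier about where the other does, 0.4 kcal/mol apart, both in the conductor-like model. The charges are IAO charges. The labelled atoms are the three nitrogens N6, N7 and N8 of the chain and the two carbons C2 and C5 of the triple bond, and at them N6-C5 and N8-C2 form, N6-N7 drops to a single bond and C5-C2 drops to a double bond. The labelled atoms bear 0.23 e less charge, whatever its sign, at the transition state than at the reactant end of the path. Take 100 steps computed alike whose labelled atoms bear over 0.10 e less charge, signs aside, at the transition state: acetonitrile in the conductor-like model lowers the barrier in 31 of them, leaves it about the same in 35 and raises it in 34; this step is among the 34 with the higher barrier; in SMD acetonitrile leaves this step's barrier about the same.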